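A: The step as drawn is `C[C:5]1([OH:6])CCC[CH2:7]1>>C[C:5](CCC[CH3:7])=[O:6]`. Which of the four named atoms, the hydroxyl hydrogen, the oxygen, the carbinol carbon or the ring methylene carbon, turns positive the furthest on the way to the transition state?
B: Say what the drawing holds, bond by bond.
A: The reactant is a five-membered carbon ring whose carbon C5 bears a methyl group and a hydroxyl group. The ring bond C5-C7 breaks and the chain opens. The hydroxyl bond O6-H6 breaks, and C7-H6 forms, which turns the methylene end into a methyl end. C5-O6 rises to a double bond, and the product is an open-chain methyl ketone. At the transition state H6, O6, C5 and C7 form a ring of four atoms.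
B: Then the charges on those four atoms.
A: Reactant end of the path, transition state, product end: in that order, the named atoms' IAO charges, at B3LYP-D3(BJ)/def2-SVP, in e: H6 0.33, 0.37, 0.13; O6 -0.54, -0.64, -0.40; C5 0.24, 0.37, 0.39; C7 -0.26, -0.43, -0.38.
B: C5 is the quaternary ring carbon, with the methyl group, the oxygen and two ring carbons as neighbours.
A: In the calculation, among the named atoms C5 has become more positive by 0.13 e on the way to the transition state, more than any other.
B: H6 sits between O6 and C7 in that four-atom ring, and C5 closes it.
A: For this set of atoms, taken together, the named atoms bear more charge, whatever its sign, at the transition state than at either end of the path.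
B: Now the bonds of the hydroxyl group and of the ring junction.
A: The Wiberg bond orders (IAO basis, at B3LYP-D3(BJ)/def2-SVP) of the bonds that change, each at the reactant end of the path, at the transition state and at the product end: C7-H6 0.00, 0.27, 0.96; O6-H6 0.87, 0.27, 0.00; C5-C7 0.97, 0.42, 0.00; C5-O6 0.95, 1.14, 1.87.
B: Do the bonds C7-H6, O6-H6 and C5-C7 share one pace?
A: By the computed bond orders, the synchronicity at the transition state is 0.77: it is counted only over the bonds that form or break (C7-H6, O6-H6 and C5-C7), not over those that only change their order, and 1 would mean that all of them have gone through the same share of their change in bond order.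
B: That leaves the climb from the ring alcohol to the four-atom ring.
A: The path over this saddle point has a barrier in electronic energy above the minimum at the reactant end of the path at ωB97M-V/def2-TZVP//B3LYP-D3(BJ)/def2-SVP in the gas phase that comes to 79.9 kcal/mol.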